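I read the drawing. The methoxycarbonyl member is `COC(=O)[CH2:3][C:6](C)(C)[O:7][C:2](=[S:4])SC`. The trifluoromethyl member is `CS[C:2](=[S:4])[O:7][C:6](C)(C)[CH2:3]C(F)(F)F`. Each has a carbon C6 that bears two methyl groups and O7. O7 leads to C2, and C2 carries S4 as a thiocarbonyl sulfur and a methylthio group. C3 stands next to C6 and holds H3. The methoxycarbonyl or trifluoromethyl group sits on C3. That is the one change, and it stands on an atom that loses a bond.

I write the step out for the methoxycarbonyl member: `COC(=O)[CH2:3][C:6](C)(C)[O:7][C:2](SC)=[S:4]>>COC(=O)[CH:3]=[C:6](C)C.CS[C:2](=[O:7])[SH:4]`. H3-S4 forms. H3-C3 breaks. C6-O7 breaks. C3-C6 rises to a double bond, O7-C2 rises to a double bond, and C2-S4 drops to a single bond. C3, C6, O7, C2, S4 and H3 make a ring of six atoms at the transition state.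

The forecaster reasoned that H3 would leave some negative character on C3. It expected the ester carbonyl to take up that character. It judged that the forming double bond would already enjoy conjugation with the ester at the saddle point. The trifluoromethyl group would pull on C3 only inductively, and it should work against positive character on C6. The forecaster expected the methoxycarbonyl member to have the lower barrier, with a clear gap to the other member.

The level is ωB97M-V/def2-TZVP//B3LYP-D3(BJ)/def2-SVP in the gas phase, the energies are given in electronic energy and a barrier is counted from the reactant at its lowest located minimum, unless something else is named. The blind forecast that the methoxycarbonyl member would have the lower barrier holds: the barrier in electronic energy above the reactant at its lowest located minimum at ωB97M-V/def2-TZVP//B3LYP-D3(BJ)/def2-SVP in the gas phase for the trifluoromethyl member, 36.1 kcal/mol, is higher than that for the methoxycarbonyl member, 34.0 kcal/mol. As for the size of that gap, the blind forecast of 4.0 kcal/mol for the gap by which the methoxycarbonyl member would lie below the other, both barriers taken in electronic energy above the reactant at its lowest located minimum at ωB97M-V/def2-TZVP//B3LYP-D3(BJ)/def2-SVP in the gas phase, came out 1.9 kcal/mol too large, which counts as a hit.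

I fix the number for the group on C3. The barrier in electronic energy above the reactant at its lowest located minimum at ωB97M-V/def2-TZVP//B3LYP-D3(BJ)/def2-SVP in the gas phase of the methoxycarbonyl member lies 2.1 kcal/mol below that of the trifluoromethyl member.

Now I look at the two transition states. Charges are IAO charges and bond orders are Wiberg bond orders in the IAO basis, at B3LYP-D3(BJ)/def2-SVP. The group sits on C3. The bond to ask about next is H3-C3, set against C6-O7. At the transition state of the methoxycarbonyl member, C6-O7 is further along than H3-C3. At the transition state of the trifluoromethyl member, C6-O7 is further along than H3-C3.

H3 has a second partner in S4. I turn to H3-S4. At the transition state of the methoxycarbonyl member, C6-O7 is further along than H3-S4. At the transition state of the trifluoromethyl member, H3-S4 is less advanced than C6-O7, and H3-C3 and H3-S4 are about equally far along at the transition state of the trifluoromethyl member.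

Where on the path do these saddle points stand? The transition state is central in both members.

What of the charges and the synchronicity? The two members are about the same in the mean share of their change in bond order that the three forming and breaking bonds have made, the charge on H3, the charge on C3, the charge on C6, the charge on O7, the charge on S4 and the synchronicity, all at the transition state.

Where does the step end? The reaction energy in electronic energy between the separate, relaxed molecules of the two sides at ωB97M-V/def2-TZVP//B3LYP-D3(BJ)/def2-SVP in the gas phase for the trifluoromethyl member, 12.0 kcal/mol, is higher than that for the methoxycarbonyl member, 9.4 kcal/mol.

I close on the barriers once more. The barrier in electronic energy above the reactant at its lowest located minimum at B3LYP-D3(BJ)/def2-SVP in the gas phase for the trifluoromethyl member, 30.1 kcal/mol, is higher than that for the methoxycarbonyl member, 27.6 kcal/mol.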